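The forecaster reasoned from this drawing alone: `CCC[C@:5]12[CH:2]=[CH:11][C@H:10]([CH2:3][CH2:6]1)[C:7](C#N)=[C:8]2C#N>>CCC[c:5]1[cH:2][cH:11][cH:10][c:7](C#N)[c:8]1C#N.[CH2:3]=[CH2:6]`. It thought of a bicyclic cage shedding its saturated two-carbon bridge as ethylene. As drawn, from left to right, this step is a retro-Diels-Alder loss of an alkene from a bicyclooctadiene to an arene.

What does the drawing demand? C5 carries the propyl group and is bonded to C2, C8 and C6. C10 carries a hydrogen and is bonded to C11, C7 and C3. One cyano group stands on C7 and another on C8, and C3 and C6 are the two methylene carbons of the bridge. C5-C6 breaks and C10-C3 breaks, which frees the bridge as `[CH2:3]=[CH2:6]`, while the carbons C5, C2, C11, C10, C7 and C8 remain as the ring of the arene `CCCc1cccc(C#N)c1C#N`. C3-C6 rises to a double bond.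

How high should the climb be? The forecaster reasoned that both bonds would have to stretch a long way before the new ring could give anything back. The forecaster argued that the two cyano groups should stabilize the delocalized ring as it develops. The forecaster reasoned that the propyl-bearing bridgehead C5 should ease the stretching of C5-C6. These two features should bring the barrier below that of the unsubstituted cage, and the forecaster judged its figure accordingly.

How far should each bond stretch? The forecaster argued that C5 should bear partial positive or radical character well, being tertiary and next to the cyano-bearing C8, but it was mistaken to count on that cyano group, which destabilizes a positive charge at C5 and cannot delocalize a radical there. C10 was thought to leave as a bridgehead with a hydrogen on it and with less of that help. C5-C6 should therefore stretch further than C10-C3.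

What should the transition state look like? The forecaster pictured a ring whose carbons should be partway toward planarity. It reasoned that the stretching needed should keep the saddle point from coming very early, and it judged that the pull toward the new ring should keep it from coming very late. The forecaster concluded that the transition state should be central.

How high is the climb in the calculation? Unless something else is named, an energy here is an electronic energy at B3LYP-D3(BJ)/def2-TZVP on geometries from B3LYP-D3(BJ)/def2-SVP in the gas phase, and a barrier is counted from the reactant at its lowest located minimum. Keeping the structures of the saddle point and of the minima on both sides as B3LYP-D3(BJ)/def2-SVP gave them, the barrier in electronic energy above the reactant at its lowest located minimum in the gas phase is 28.1 kcal/mol at B3LYP-D3(BJ)/def2-SVP, 27.9 kcal/mol at B3LYP-D3(BJ)/6-31G(d), 31.3 kcal/mol at M06-2X/def2-TZVP, 32.1 kcal/mol at PBE0-D3(BJ)/def2-TZVP and 25.6 kcal/mol at B3LYP-D3(BJ)/def2-TZVP. The blind forecast of 33.0 kcal/mol for the barrier in electronic energy above the reactant at its lowest located minimum at B3LYP-D3(BJ)/def2-TZVP//B3LYP-D3(BJ)/def2-SVP in the gas phase lies 7.4 kcal/mol over the calculated value.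

What separates the two ends of the step? For the whole step the calculation has a reaction energy in electronic energy between the separate, relaxed molecules of the two sides at B3LYP-D3(BJ)/def2-TZVP//B3LYP-D3(BJ)/def2-SVP in the gas phase that comes to -5.6 kcal/mol.

Does a continuum around the molecule change the climb? Going from the gas phase to a conductor-like polarizable continuum model of acetonitrile at B3LYP-D3(BJ)/def2-SVP, in electronic energy, lowers the barrier, counted from the reactant at its lowest located minimum, by 1.1 kcal/mol. Going from the gas phase to the SMD (solvation model based on density) continuum model of acetonitrile at B3LYP-D3(BJ)/def2-SVP, in electronic energy, moves the barrier, counted from the reactant at its lowest located minimum, by 0.5 kcal/mol, which counts as about the same.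

What do the two breaking bonds measure? The transition state has a single imaginary frequency of 530i cm-1. Of the stretching of the two breaking bonds in the imaginary mode, C5-C6 makes up 42%. The path opens with C5-C6 measuring 1.58 Å at the reactant end of the path, and next comes C5-C6 measuring 2.13 Å at the transition state. The forecast of 2.32 Å for C5-C6 is 0.19 Å longer than the calculated value. The other bond starts from C10-C3 measuring 1.57 Å at the reactant end of the path and reaches C10-C3 measuring 2.08 Å at the transition state. The forecast of 2.18 Å for C10-C3 is 0.10 Å longer than the calculated value and counts as a hit. Side by side, C10-C3 at the transition state, 2.08 Å, is shorter than C5-C6, 2.13 Å.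

How far have the bonds come by that point? Bond orders are Wiberg bond orders in the IAO basis and charges are IAO charges, at B3LYP-D3(BJ)/def2-SVP. The transition state has a C5-C6 bond order of 0.45 at the transition state and a C10-C3 bond order of 0.48. The departing bridge has a C3-C6 bond order of 1.42, and the ring holds a C2-C11 bond order of 1.68 and a C7-C8 bond order of 1.47. C5-C6 stands at 52% of its change in bond order, and C10-C3 stands at 49% of its change in bond order. The two breaking bonds have made 51% of their change in bond order on average. C5-C6 and C10-C3 are about equally far along at the transition state. Along the path the bonds change in one stage. The blind forecast that the transition state would be central holds: the transition state is central. With the geometries unchanged, a better level, ωB97M-V/def2-TZVP, gives this step a barrier of 34.4 kcal/mol and a reaction energy of +3.9 kcal/mol. In electronic energy the step is therefore uphill, not downhill.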